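The bonds to be made and broken go by their atom labels in the drawing: `OC[CH:1]=[O:8].C[CH:2](C)[CH2:3][OH:4]>>C[CH:2](C)[CH:1](CO)[OH:8].[O:4]=[CH2:3]`. In this step a carbon-carbon bond forms, a hydrogen-oxygen bond forms, a carbon-carbon bond breaks, a hydrogen-oxygen bond breaks, a carbon-oxygen single bond becomes a double bond and a carbon-oxygen double bond becomes a single bond; the steps of its class, steps that start from two molecules, taken from a public data set and computed anew, all share this pattern of bonds between the same elements. In the steps of one class the same bonds change and the same ones share an atom; the members have at most 10 non-hydrogen atoms.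

One partner, `[O:8]=[CH:1]CO`, is glycolaldehyde: its aldehyde carbon C1 carries one hydrogen, a double bond to O8 and a hydroxymethyl group. The other, `C[CH:2](C)[CH2:3][OH:4]`, is isobutanol, a primary alcohol: C3 is a methylene carbon joined to O4, O4 holds H4, and the other neighbour of C3 is C2, which bears two methyl groups and one hydrogen.

On the carbon side, C2-C3 breaks and C2-C1 forms: the alcohol loses its isopropyl unit to the aldehyde carbon. On the hydrogen side, O4-H4 breaks and H4-O8 forms: the hydroxyl hydrogen of the alcohol ends up on the aldehyde oxygen. In the same step C3-O4 rises to a double bond and C1-O8 drops to a single bond. At the saddle point the reacting atoms C1, C2, C3, O4, H4 and O8 form a ring of six atoms. What is new in `C[CH:2](C)[CH:1]([OH:8])CO` is the carbon-carbon bond to the isopropyl unit and the hydroxyl group at C1, which now bears C2, O8, one hydrogen and the hydroxymethyl group; the remainder of the alcohol, C3 with its two hydrogens and O4, is formaldehyde, `C=O`.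

One level throughout, B3LYP-D3(BJ)/def2-SVP, geometries and harmonic frequencies included; 298.15 K, ideal gases at 1 atm each; in this class two molecules meet at the saddle point; each barrier is taken from the separated molecules. From electronic to Gibbs free energy a barrier adds three changes: zero-point energy, thermal enthalpy, and entropy times minus the temperature. In free energy the barrier of this step reads 76.3 kcal/mol, in electronic energy 64.5 kcal/mol: they differ by the correction, +11.8 kcal/mol. +13.3 kcal/mol is the entropy term by itself: where two molecules moved and turned freely, one unit does so at the saddle point, and the rest has become vibration. Counted over 109 of the class's steps, the correction has a median of +10.8 kcal/mol; the middle four fifths reach from +9.4 kcal/mol to +12.7 kcal/mol; the step told here lies inside that range. For a further step of the class: its electronic barrier plus 10.8 kcal/mol, margin 1.9 kcal/mol: enough in at least four of five counted steps. 64.5 kcal/mol plus 10.8 kcal/mol makes 75.3 kcal/mol; computed: 76.3 kcal/mol; the gap, 1.0 kcal/mol, lies inside the margin. This step's electronic barrier is better taken from ωB97M-V/def2-TZVP, which on the same geometries gives 76.6 kcal/mol.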